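`CO[C:1]1=[C:3](OC)[C@@H:6](OC(C)=O)[C:7]1=O`

The bonds to be made and broken all lie among C1, C3, C6 and C7 of `CO[C:1]1=[C:3](OC)[C@@H:6](OC(C)=O)[C:7]1=O>>CO[C:1](/[C:3](OC)=[CH:6]/OC(C)=O)=[C:7]=O`. The step drawn here, read from left to right, is an electrocyclic ring opening of a cyclobutenone to a vinylketene. C7-C6 breaks, and it is the one bond of the step that does. C7-C1 rises to a double bond, C3-C6 rises to a double bond, and C1-C3 drops to a single bond. No atom enters or leaves, and reactant and product are isomers. The reactant is a four-membered carbocycle with the ring atoms C1, C3, C6 and C7. C1 and C3 are joined by the double bond of the ring, and each of them carries a methoxy group. C6 is the saturated ring atom: it bears a hydrogen and an acetoxy group attached through oxygen, and it is drawn as a stereocentre of defined configuration. C7 is the ring carbonyl carbon, joined to C1 and C6. The bond that breaks therefore links the carbonyl carbon to the carbon that bears the acetoxy group. The product `CO[C:1](=[C:7]=O)/[C:3](=[CH:6]/OC(C)=O)OC` is an open chain. New in it are the ketene unit, in which C7 is doubly bound to C1 and to its oxygen, and the double bond between C3 and C6, where C6 keeps its hydrogen and its acetoxy group. As drawn, C1 and the acetoxy oxygen stand on opposite sides of that double bond, and the stereocentre at C6 is gone. The geometries come from B3LYP-D3(BJ)/def2-SVP; the barriers, electronic energies in the gas phase, count from the minimum at the reactant end of the path. At B3LYP-D3(BJ)/def2-SVP this step's barrier is 24.3 kcal/mol, at ωB97M-V/def2-TZVP 28.5 kcal/mol: a move by +4.2 kcal/mol. Over 95 steps of the class, computed alike, that change has a median of +4.1 kcal/mol; its middle eight tenths run from +2.9 kcal/mol to +5.1 kcal/mol: this step lies inside that span. For a next step of this class computed alike: add the class's median to the barrier at B3LYP-D3(BJ)/def2-SVP and allow for 1.2 kcal/mol: in eight of ten or more of these steps the sum lay that near the barrier at ωB97M-V/def2-TZVP. On this step itself 24.3 kcal/mol with the median added gives 28.4 kcal/mol, 0.1 kcal/mol from the 28.5 kcal/mol at ωB97M-V/def2-TZVP: within that allowance; taken as it is, the barrier at B3LYP-D3(BJ)/def2-SVP misses that at ωB97M-V/def2-TZVP by 4.2 kcal/mol; this step is one of the 95 steps counted.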